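The bonds to be made and any to be broken, each by its atom labels, are read from the reaction as drawn: `O=[N+]([O-])c1ccc([C:6]#[N+:9][CH2-:2])cc1.C1CC1[C:5]#[CH:8]>>O=[N+]([O-])c1ccc([C:6]2=[N:9][CH2:2][CH:8]=[C:5]2C2CC2)cc1`. As drawn, from left to right, this step is a 1,3-dipolar cycloaddition of a nitrile ylide to an alkyne.

Two bonds form, C6-C5 and C2-C8, and the drawing shows none breaking. Two molecules stand on the left. One, `[CH2-:2][N+:9]#[C:6]c1ccc([N+](=O)[O-])cc1`, is the nitrile ylide: a chain of C6, N9 and C2, with a triple bond drawn between C6 and N9 and a single bond drawn between N9 and C2. N9 carries a formal positive charge and C2 a formal negative charge. C6 bears a phenyl ring with a nitro group in the para position, and C2 bears two hydrogens. The other, `[CH:8]#[C:5]C1CC1`, is the alkyne, with C5 and C8 as its triply bonded carbons. C5 bears a cyclopropyl group and C8 bears one hydrogen. One molecule stands on the right, `O=[N+]([O-])c1ccc([C:6]2=[N:9][CH2:2][CH:8]=[C:5]2C2CC2)cc1`, with a ring of five atoms in the order C6, N9, C2, C8, C5. Each new bond links an end of the ylide chain to an end of the alkyne: C6-C5 joins the carbon bearing the nitrophenyl group to the carbon bearing the cyclopropyl group, and C2-C8 joins the methylene end to the carbon bearing the hydrogen. C5-C8, triple on the left, is a double bond on the right. Between C6 and N9 the product has a double bond, and its drawing carries no formal charge on N9 or C2.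

Only the level of the energy changes: the geometries are those of B3LYP-D3(BJ)/def2-SVP; the energies are electronic, in the gas phase; reaction energies are differences between the separate, relaxed molecules of the two sides. This step's reaction energy reads -91.1 kcal/mol at M06-2X/def2-TZVP and -96.7 kcal/mol at ωB97M-V/def2-TZVP; that is a shift of -5.6 kcal/mol. Over 296 counted steps of this class, the same change of level shifts the reaction energy by -4.8 kcal/mol in the median, by -5.7 kcal/mol to -4.2 kcal/mol in eight of ten; this step, one of those counted, lies inside that span. Given a further step of the class, the reaction energy at ωB97M-V/def2-TZVP is estimated as the one at M06-2X/def2-TZVP less 4.8 kcal/mol, usually to within 0.9 kcal/mol, as far as that span reaches from the median; the margin tells how well the one level can stand in for the other in this class, not how accurate either is. On this step: -91.1 kcal/mol less 4.8 kcal/mol gives -95.9 kcal/mol, where ωB97M-V/def2-TZVP gives -96.7 kcal/mol; 0.8 kcal/mol apart, inside the margin.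

How often such an estimate holds was counted on some computed cases of the class; for further cases it may hold less often.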